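I start with the drawings. Furan, `[cH:2]1[cH:5][cH:4]o[cH:7]1`, is the diene in both reactions. Its partner is either `O=C/[CH:8]=[CH:3]/Cl` or `O=C/[CH:8]=[CH:3]/C(F)(F)F`. Both partners carry an aldehyde on C8. The one change is the group on C3: chloro in one member, trifluoromethyl in the other. C3 is a reacting atom. It gains a bond to C7, and C8 gains a bond to C4. So the changed group stands directly on an atom that gains a bond, and the aldehyde stands next to it. I read the rest off the product. C5-C2 rises to a double bond. C4-C5 and C2-C7 each drop to a single bond, and so does C8-C3. At the transition state the reacting atoms form a ring of six atoms, and in both members the approach is exo and the aldehyde's carbonyl group is s-cis to the C8-C3 double bond.

What would one expect from these structures alone? The forecaster reasoned that the trifluoromethyl group would pull density from C3 with no lone pair to push back. It expected that group to lower the empty orbital of its partner strongly. The forecaster thought chlorine would withdraw too, but that its lone pairs would donate back and partly cancel the activation. The forecaster judged that the trifluoromethyl group would carry a penalty for its size. It expected the electronic activation to outweigh that penalty. The forecaster reasoned that both partners would already have the aldehyde, so the gap should be clear and not dramatic. The forecaster expected the trifluoromethyl member to have the lower barrier.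

I need one convention now: unless something else is named, an energy here is an electronic energy at ωB97M-V/def2-TZVP on geometries from B3LYP-D3(BJ)/def2-SVP in the gas phase, and a barrier is counted from the separated molecules. On the order of the two members, the blind forecast that the trifluoromethyl member would have the lower barrier holds: the barrier in electronic energy above the separated molecules at ωB97M-V/def2-TZVP//B3LYP-D3(BJ)/def2-SVP in the gas phase for the chloro member, 20.3 kcal/mol, is higher than that for the trifluoromethyl member, 14.5 kcal/mol. The blind forecast of 1.5 kcal/mol for the gap by which the trifluoromethyl member would lie below the other, both barriers taken in electronic energy above the separated molecules at ωB97M-V/def2-TZVP//B3LYP-D3(BJ)/def2-SVP in the gas phase, came out 4.3 kcal/mol too small. Set side by side, the barrier in electronic energy above the separated molecules at ωB97M-V/def2-TZVP//B3LYP-D3(BJ)/def2-SVP in the gas phase of the chloro member lies 5.8 kcal/mol above that of the trifluoromethyl member.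

Now I turn to the transition states. Before I judge how far any bond has come, I fix the scheme: bond orders are Wiberg bond orders in the IAO basis, at B3LYP-D3(BJ)/def2-SVP. The changed group stands on C3. The bond to ask about is C7-C3, then C4-C8. C7-C3 is further along than C4-C8 at the transition state of the chloro member, and C7-C3 is further along than C4-C8 at the transition state of the trifluoromethyl member. How far has each bond come, member against member? The two members are about the same in the mean share of their change in bond order that the two forming bonds have made, the share of its change in bond order that C4-C8 has made, the share of its change in bond order that C7-C3 has made and the synchronicity, all at the transition state. Where does the saddle point stand on the path? The transition state is central in both members.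

I commit to that and go on to the end of the step. Where does it end? The reaction energy in electronic energy between the separate, relaxed molecules of the two sides at ωB97M-V/def2-TZVP//B3LYP-D3(BJ)/def2-SVP in the gas phase for the trifluoromethyl member, -15.3 kcal/mol, is lower than that for the chloro member, -12.2 kcal/mol.

One last look, at the barriers on the geometry's own method: the barrier in electronic energy above the separated molecules at B3LYP-D3(BJ)/def2-SVP in the gas phase for the chloro member, 16.4 kcal/mol, is higher than that for the trifluoromethyl member, 10.1 kcal/mol.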